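Look at the reactant `C[C:8]([NH:7][C:5]#N)=[C:3](C)C` before anything else. What sits on the reacting atoms? N7 carries one hydrogen and the cyano carbon C5, and it is bonded to C8. C8 bears one methyl group and is drawn with a double bond to C3. C3 bears two methyl groups. Now look at the product `[H]/[N:7]=[C:8](\C)[C:3](C)(C)[C:5]#N`. There C5 is bonded to C3, which has two methyl groups, C8 and the cyano carbon around it, and N7 keeps its hydrogen.

Which bonds have to change, then? N7-C5 breaks. C3-C5 forms. C3-C8 drops to a single bond, and C8-N7 rises to a double bond. The four atoms N7, C8, C3 and C5 make up a ring of four at the transition state, so you have a cyano group handed from one terminus of a three-atom unit to the other.

What would you say from the drawings alone? A forecaster who saw only the structures reasoned that the cyano group should leave nitrogen readily. It pictured the migrating fragment as cyanide-like at the saddle point, with the rest of the molecule expected to be short of electrons. The forecaster thought that the two methyl groups on C3 would get in the way of the incoming C5, so the new carbon-carbon bond should be long and weakly developed there. The carbon-nitrogen bond to C5 was expected to be substantially stretched at that point. From this the forecaster concluded that the breaking bond would have come further than the forming one. On the energy, the forecaster argued that the gas phase should offer nothing to support the separation of charge, and that this should make the step costly.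

How long are the two bonds at the saddle point? The calculation gives N7-C5 at 1.46 Å and C3-C5 at 1.92 Å at the transition state. On the breaking bond: the forecast of 2.05 Å for N7-C5 came out 0.59 Å too long. On the forming bond: the forecast of 2.20 Å for C3-C5 came out 0.28 Å too long.

Lengths are one measure; how far has each bond come in bond order? A word on terms: by bond order is meant the Wiberg bond order in the IAO basis, by charge the IAO charge, at B3LYP-D3(BJ)/def2-SVP on the data set's geometries. The calculation gives an N7-C5 bond order of 0.92 at the transition state and a C3-C5 bond order of 0.48. On each bond's share of its change: N7-C5 has made 17% of its change in bond order, and C3-C5 has made 46% of its change in bond order. On the two changing bonds: the blind forecast that N7-C5 would be further along than C3-C5 at the transition state does not hold: at the transition state, N7-C5 is less advanced than C3-C5. And the two bonds of the three-atom unit? The calculation gives a C3-C8 bond order of 1.18 at the transition state and a C8-N7 bond order of 1.47. Does the cyano carbon look like cyanide there? The calculation finds C5 with a charge of 0.14 e, beside N7 with a charge of -0.22 e. Which side does the saddle point look like? For the pair of bonds to C5, on average the two forming and breaking bonds stand at 31% of their change in bond order, and this is an early transition state.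

Now you may ask how high the barrier is. The convention comes before the value: barriers are counted from the reactant as the data set optimised it on its own; unless something else is named they are given in electronic energy, in the gas phase, at B3LYP-D3/TZVP. The energies are the RGD1 data set's own, at B3LYP-D3/TZVP; the set assigned the saddle point to this reaction with a trained classifier and reports no path followed from it at a DFT level; bond orders and charges are ours, at B3LYP-D3(BJ)/def2-SVP on the data set's geometries. The data set lists this step in the opposite direction: the side told here as the reactant is the one that it lists as the product, and the barrier told here is counted from the data set's own energies of the saddle point and of that side. For the shift of the cyano group the calculation gives a 59.1 kcal/mol barrier in electronic energy at B3LYP-D3/TZVP in the gas phase (above the reactant as the data set optimised it on its own). On the barrier: the blind forecast of 33.0 kcal/mol for the barrier in electronic energy at B3LYP-D3/TZVP in the gas phase (above the reactant as the data set optimised it on its own) came out 26.1 kcal/mol too low. How do the two sides compare? The calculation gives a reaction energy of -7.2 kcal/mol in electronic energy at B3LYP-D3/TZVP in the gas phase (between the molecules of the two sides, each as the data set optimised it on its own). And the way back? For that direction the calculation gives a reverse barrier in electronic energy at B3LYP-D3/TZVP in the gas phase (above the product as the data set optimised it on its own) that comes to 66.3 kcal/mol.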